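Look at `C/C=C(\C)NC=O` with me. What would you think on seeing it asked to become `CC1OC2NC12C`? The forecaster thought at once of the product: it pictured two small rings sharing an edge and expected that bicycle to lie high above the open chain.

Let us read the drawing before we go on with that reasoning. With labels the reaction is `C/[CH:1]=[C:3](\C)N[CH:6]=[O:8]>>C[CH:1]1[O:8][CH:6]2N[C:3]21C`. The chain carries a carbon-carbon double bond between C1 and C3, a nitrogen on C3, and a formyl group on that nitrogen, made of C6 and O8. Each of C1 and C3 bears a methyl group. Two bonds form: C3-C6 closes and C1-O8 closes. In the product, C1, O8, C6 and C3 make a four-membered ring, and C3, the nitrogen and C6 make a three-membered ring.

Now back to the forecaster. From a product placed so high, the forecaster concluded that the transition state should come late. It reasoned that both new bonds would then be well developed at that point. On the electronics, the forecaster argued that the nitrogen lone pair would push density onto C1, and that C1 would normally seek C6. The forecaster judged that the pairing asked for here would be the reversed one, so that polarity should give no help. It thought that two pi bonds joining in this way would also be orbitally disfavoured, so that the frame would have to twist. The forecaster assumed that the loss of amide conjugation would add further cost. A very high barrier was therefore expected. What of the two lengths? The forecaster reasoned that the tether would keep C3 and C6 close, so that C3-C6 should be somewhat more advanced. It expected C1-O8 to be fairly short as well.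

So much for reasoning from the drawing; now the optimised saddle point. Its reacting atoms form a ring of four atoms. Where does the carbon-carbon contact stand there? The calculation finds a C3-C6 distance of 1.66 Å at the transition state, on the way to a C3-C6 distance of 1.47 Å at the product end of the path. The blind forecast of 2.05 Å for C3-C6 at the transition state was 0.39 Å too long. And the carbon-oxygen contact? The same structure has a C1-O8 distance of 2.07 Å. On that second length, the forecast of 1.95 Å for C1-O8 was 0.12 Å too short, which counts as a hit.

Lengths are one measure, and bond orders are another. A word on terms: by bond order is meant the Wiberg bond order in the IAO basis, by charge the IAO charge, at B3LYP-D3(BJ)/def2-SVP. In the calculation, C3-C6 has covered 63% of the way to its product bond order at the transition state, while C1-O8 has covered 38% of the way to its product bond order. The two old pi bonds can be read in the same way: you find C3-C1 with a bond order of 1.17 and C6-O8 with a bond order of 1.30. How far along is the whole change? Here the two forming bonds have made 51% of their change in bond order on average. As for the place of the saddle point on the path, the blind forecast that the transition state would be late does not hold: this is a central transition state.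

Only the energies remain. You need the convention before any of them: what follows is electronic energy at ωB97M-V/def2-TZVP on geometries from B3LYP-D3(BJ)/def2-SVP in the gas phase wherever nothing else is named, with each barrier counted from the minimum at the reactant end of the path. How high does the bicycle lie? The computed answer is a 45.1 kcal/mol reaction energy in electronic energy between the minima at the two ends of the path at ωB97M-V/def2-TZVP//B3LYP-D3(BJ)/def2-SVP in the gas phase. And how high is the climb to the saddle point? The path passes over an 87.2 kcal/mol barrier in electronic energy above the minimum at the reactant end of the path at ωB97M-V/def2-TZVP//B3LYP-D3(BJ)/def2-SVP in the gas phase. Set beside that number, the blind forecast of 72.0 kcal/mol for the barrier in electronic energy above the minimum at the reactant end of the path at ωB97M-V/def2-TZVP//B3LYP-D3(BJ)/def2-SVP in the gas phase was 15.2 kcal/mol too low.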